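`C/[N+:5]([CH2-:7])=[CH:4]\C#N.C[CH:1]=[CH2:2]>>C[N:5]1[CH2:7][C@@H:1](C)[CH2:2][C@@H:4]1C#N`

`C/[N+:5]([CH2-:7])=[CH:4]\C#N.CO[CH:1]=[CH2:2]>>CO[C@@H:1]1[CH2:7][N:5](C)[C@@H:4](C#N)[CH2:2]1`

The two reactions drawn here belong to one class: read from left to right, each is a 1,3-dipolar cycloaddition of an azomethine ylide to an alkene.

The methyl member and the methoxy member start from one and the same azomethine ylide, `[CH2-:7]/[N+:5](C)=[CH:4]/C#N`. In this dipole C7 is a methylene end with the formal negative charge, and N5 is the central nitrogen, with the formal positive charge and a methyl group of its own. C4 is double-bonded to N5 and bears a cyano group and one hydrogen. The alkene in each case has a bare methylene end, C2, and a second carbon, C1, with one hydrogen. In both reactions C4-C2 forms and C7-C1 forms, and C2-C1 and C4-N5 each drop to a single bond; no bond is drawn as breaking. The one change is the group on C1. In the methyl member it is a methyl group and the alkene is propene; in the methoxy member it is a methoxy group, joined through its oxygen, and the alkene is methyl vinyl ether. That group stands directly on a reacting atom: C1 gains the bond to C7. Each product is a five-membered ring of N5, C7, C1, C2 and C4, a pyrrolidine with a methyl group on N5, the cyano group on C4 and the varied group on C1.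

Electronic energy and the gas phase apply to every barrier here; at 1.0 kcal/mol or less a gap counts as too close to call; the geometries come from B3LYP-D3(BJ)/def2-SVP for both levels; the two barriers have the same kind of zero: the separated molecules. At M06-2X/def2-TZVP one finds a barrier of 3.3 kcal/mol for the methyl member and of 7.0 kcal/mol for the methoxy member, a gap of 3.7 kcal/mol with the methyl member as the lower. The barriers at ωB97M-V/def2-TZVP are 3.2 kcal/mol for the methyl member and 6.6 kcal/mol for the methoxy member; the gap is 3.4 kcal/mol, and the lower barrier is the methyl member's. Between M06-2X/def2-TZVP and ωB97M-V/def2-TZVP the two barriers move by -0.1 kcal/mol (the methyl member) and -0.4 kcal/mol (the methoxy member); the gap, the methoxy member's barrier less the methyl member's, goes from +3.7 kcal/mol to +3.4 kcal/mol: a move of 0.3 kcal/mol. Among 93 counted pairs that 110 reactions of the class form, the sizes of the moves have these medians: 0.2 kcal/mol for a barrier, 0.2 kcal/mol for a gap; for eight of ten gaps the move is 0.4 kcal/mol or less; among the 60 pairs with a called gap at M06-2X/def2-TZVP the order is the same at ωB97M-V/def2-TZVP for 56, the other way round for none and too close to call for 4; the count takes in this pair too. If a further pair of this class is in question, the gap at M06-2X/def2-TZVP carries over to ωB97M-V/def2-TZVP as it is, within 0.4 kcal/mol in eight cases of ten; a single barrier moves no further here than a gap: 0.2 kcal/mol in the median against 0.2 kcal/mol; what is counted is what the change of level does to a pair's gap, not the error of either level. For this pair the gap's move is 0.3 kcal/mol: within the 0.4 kcal/mol that covers eight cases of ten; the pair's order holds: the methyl member has the lower barrier at M06-2X/def2-TZVP and at ωB97M-V/def2-TZVP.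

How often such an estimate holds was counted on some computed cases of the class; for further cases it may hold less often.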